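How close can a forecast drawn from the structures alone come to the calculated transition state of this step?

Let us begin with what the forecaster could see, and what stayed hidden. It had the two molecules, the bonds that change, the level, the medium and the question it had to answer. Every number of the calculation stayed out of its sight. The drawing is our starting point too.

The step as drawn is `C[C:5](c1ccc(F)cc1)=[CH2:7].C[C:10](=[O:1])[O:4][OH:8]>>C[C@@:5]1(c2ccc(F)cc2)[CH2:7][O:8]1.C[C:10]([OH:1])=[O:4]`. As drawn, from left to right, this step is an epoxidation of an alkene by a peracid (the Prilezhaev reaction). Partner A is `[CH2:7]=[C:5](C)c1ccc(F)cc1`, which bears C5 and C7, and partner B is `C[C:10](=[O:1])[O:4][OH:8]`, which bears O1, H8, O4, O8 and C10.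

Read the structures atom by atom. In partner A, C5 carries a methyl group and a para-fluorophenyl ring, and it is doubly bonded to C7, a bare methylene end. In partner B, C10 carries a methyl group and the carbonyl oxygen O1, and it is also bonded to O4. Next along the chain comes O8, the outer peroxide oxygen, which bears H8. C7-O8, C5-O8 and H8-O1 are the bonds that form, while O8-H8 and O8-O4 are the bonds that break. C7-C5 drops to a single bond. C10-O1 drops to a single bond as well, and O4-C10 gains double-bond character. So O8 ends up bridging C5 and C7, and H8 ends up on O1.

The forecaster reasoned that the peracid would attack the alkene as an electrophile. It reasoned that the methyl group and the aryl ring would make the alkene fairly nucleophilic. It inferred that this should ease the barrier. The forecaster argued that positive charge would gather best on C5. The oxygen O8 should then stay at a long distance from C5. The forecaster assumed that H8 would migrate mostly once the O8-O4 bond was breaking. The O8-H8 bond should then be stretched only modestly. Long forming bonds and slight hydrogen motion should mark an early transition state.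

The energies come next. What follows is electronic energy at ωB97M-V/def2-TZVP on geometries from B3LYP-D3(BJ)/def2-SVP in the gas phase, with each barrier counted from the separated molecules, wherever nothing else is named. Across the whole step, the calculation arrives at a reaction energy that comes to -50.6 kcal/mol in electronic energy between the separate, relaxed molecules of the two sides at ωB97M-V/def2-TZVP//B3LYP-D3(BJ)/def2-SVP in the gas phase. For the climb itself, keeping the structures of the saddle point and of the minima on both sides as B3LYP-D3(BJ)/def2-SVP gave them, the barrier in electronic energy above the separated molecules in the gas phase is 10.1 kcal/mol at B3LYP-D3(BJ)/def2-SVP, 14.1 kcal/mol at PBE0-D3(BJ)/def2-SVP, 20.9 kcal/mol at ωB97X-D/def2-SVP, 21.7 kcal/mol at ωB97X-D/def2-TZVP and 22.4 kcal/mol at ωB97M-V/def2-TZVP. The blind forecast of 15.0 kcal/mol for the barrier in electronic energy above the separated molecules at ωB97M-V/def2-TZVP//B3LYP-D3(BJ)/def2-SVP in the gas phase proved 7.4 kcal/mol too low.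

Now look at the geometry of the saddle point, beginning with the carbon that carries the two groups. The optimised structure has C5-O8 at 2.34 Å at the transition state, set against C5-O8 at 1.44 Å at the product end of the path. The blind forecast of 2.30 Å for C5-O8 at the transition state proved 0.04 Å too short, which counts as a hit. At the methylene end stands C7-O8 at 1.96 Å, set against C7-O8 at 1.42 Å at the product end of the path.

Turn then to the proton. The path starts from O8-H8 at 0.99 Å at the reactant end of the path, and the saddle point has O8-H8 at 1.00 Å at the transition state. The forecast of 1.05 Å for O8-H8 proved 0.05 Å too long, which counts as a hit. The receiving oxygen shows H8-O1 at 1.67 Å, set against H8-O1 at 0.99 Å at the product end of the path. The peroxide link starts from O8-O4 at 1.43 Å at the reactant end of the path and stands at O8-O4 at 1.83 Å at the transition state.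

Lengths give one view of this structure, and bond orders give another. By bond order is meant the Wiberg bond order in the IAO basis, by charge the IAO charge, at B3LYP-D3(BJ)/def2-SVP. Among the carbon-oxygen contacts, the bond order of C7-O8 at the transition state, 0.38, is larger than that of C5-O8, 0.17. Around the peroxide oxygen, the bond order of O8-H8 at the transition state, 0.73, is larger than that of O8-O4, 0.52.

What about charge between the two molecules? Partner A has given up 0.33 e of charge at the transition state, and partner B has taken up 0.33 e of charge at the transition state.

How far has each bond come? O8-O4 stands at 47% of its change in bond order at the transition state, and C7-O8 stands at 40% of its change in bond order. C5-O8 stands at 19% of its change in bond order, and H8-O1 stands at 11% of its change in bond order. O8-H8 stands at 6% of its change in bond order. The several forming and breaking bonds have made 25% of their change in bond order on average. Along the path the bonds change in one stage.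

Where on the path does the saddle point sit, then? The blind forecast that the transition state would be early holds: the saddle point is early.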